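`[C:5]([c:6]1ccc(NC(=O)NC(c2c(cccc2F)F)=O)c[cH:1]1)(=[O:7])[N:3]([CH:8]([CH3:4])C)[CH:2](C)C`

Look first at what sits around N3: an isopropyl group joined through C2, a second joined through C8, and the carbonyl carbon C5, which holds O7 and the benzene ring at C6. `[C:5]([c:6]1ccc(NC(=O)NC(c2c(cccc2F)F)=O)c[cH:1]1)(=[O:7])[N:3]([CH:8]([CH3:4])C)[CH:2](C)C` The moving part is the bond C5-N3, and the ring position opposite C6 carries an acyl urea chain that ends in a ring with two fluorines. The step is a turn about the bond from carbon to nitrogen in a tertiary amide. The drawing makes C2 and C8 equivalent: the two ends differ only in how the rest is folded. The side of O7 is held by C2 in the form it leaves and by C8 in the form it reaches. The neural network potential OrbMol v2 supplied both energies and geometries.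

The forecaster had the drawing, the kind of step and a note on the starting form, and no number. The forecaster reasoned that both groups on N3 were isopropyl, so the end ought to match the start apart from small differences in the folding of the distant urea chain or the isopropyl orientation, and the energy change ought to sit near zero. The barrier, in that view, came from losing the donation of the nitrogen lone pair into the carbonyl, and a simple amide in the gas phase served as the yardstick. Several things seemed to bring the cost down: the aryl ring competed for the electron demand of the carbonyl even while turned out of the amide plane, the isopropyl group facing the ring strained the planar form until twisting relieved it, and an isolated molecule had nothing around it to support the polar planar form. Against that, the isopropyl groups had to pass the ring and O7, and their gearing might add some cost back. At the saddle, the forecaster pictured N3 going pyramidal with its lone pair lying across the carbonyl system, leaving C5-N3 near an ordinary single bond.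

Gas-phase electronic energy is meant, measured from the starting minimum. The path climbs to a saddle point 10.2 kcal/mol above the start. A single initial conformer underlies the barrier. The guess for the barrier, 12.5 kcal/mol, was 2.3 kcal/mol too high. Only one of the two ways over the top was calculated. The end lies 3.1 kcal/mol below the start, and that leaves 13.3 kcal/mol for the reverse step. On the end minus the start the forecaster said 0.1 kcal/mol, which is 3.2 kcal/mol too high. OrbMol v2 aims to copy ωB97M-V with def2-TZVPD.

Now the shape along the way. C5-N3 is 1.37 Å in the form it leaves, 1.43 Å at the saddle point and 1.36 Å in the form it reaches. The guess for the axis at the saddle point, 1.44 Å, came out 0.01 Å too long. The torsion O7-C5-N3-C8 is about 150° in the form it leaves, 69° in the transition structure and about 5° in the form it reaches, and the dihedral angle O7-C5-N3-C2 runs from about -5° through -70° at the transition state to about -165°. At the transition state both groups on N3 lean toward O7, one on each face of the carbonyl plane. The sum of the three bond angles at N3 goes from 356° in the form it leaves to about 345° at the transition state and to 359° in the form it reaches. The group joined through C8-N3 turns as well: in the form it leaves the torsion angle C4-C8-N3-C5 is about 100°, at the transition state 81°, in the form it reaches about 65°. The group joined through C5-C6 turns as well: the tilt about C5-C6, counted from flat, reads about 0° in the transition structure, against about 55° in the form it leaves and about 55° in the form it reaches. At the saddle point C5-C6 comes to 1.49 Å; it is 1.50 Å in the form it leaves and 1.50 Å in the form it reaches.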